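`Cl/[CH:5]=[CH:2]\[CH:1]=[CH2:3].O=C[CH:8]=[CH2:7]`

What does replacing the chloro group on C5 of a diene by an acetoxy group do to the barrier of its cycloaddition with acrolein, `[CH2:7]=[CH:8]C=O`, and to the transition state?

The two dienes are `[CH2:3]=[CH:1]/[CH:2]=[CH:5]\Cl` and `[CH2:3]=[CH:1]/[CH:2]=[CH:5]\OC(C)=O`. They differ in the group on C5: chlorine in the one, and in the other the acetoxy group, bound through its oxygen. That group stands directly on a reacting atom, C5, which is one end of the new bond C5-C8. On the partner, C8 bears the aldehyde group and C7 is a methylene end, as is C3 on the diene. C3-C7 is the other new bond, C1-C2 rises to a double bond, C1-C3, C2-C5 and C7-C8 drop to single bonds, and a ring of six atoms closes.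

The forecaster reasoned that the acetoxy oxygen would donate its lone pairs into the diene and strengthen the match of the diene's filled frontier orbital with the empty orbital of acrolein. It reasoned that chlorine would be a much weaker donor and would pull density out inductively. The forecaster expected the larger ester group to eat into that advantage and narrow the gap between the two members. The forecaster concluded that the donor effect would still dominate and that the acetoxy member should have the lower barrier.

Energies are given in electronic energy at ωB97M-V/def2-TZVP//B3LYP-D3(BJ)/def2-SVP in the gas phase, unless something else is named, and a barrier is counted from the separated molecules. Each member's transition state is the exo one; the endo paths are not compared here. The blind forecast that the acetoxy member would have the lower barrier holds: the barrier in electronic energy above the separated molecules at ωB97M-V/def2-TZVP//B3LYP-D3(BJ)/def2-SVP in the gas phase for the chloro member, 25.9 kcal/mol, is higher than that for the acetoxy member, 18.3 kcal/mol. As to the size of the difference, the blind forecast of 1.5 kcal/mol for the gap by which the acetoxy member would lie below the other, both barriers taken in electronic energy above the separated molecules at ωB97M-V/def2-TZVP//B3LYP-D3(BJ)/def2-SVP in the gas phase, came out 6.1 kcal/mol too small. From one member to the other, the barrier in electronic energy above the separated molecules at ωB97M-V/def2-TZVP//B3LYP-D3(BJ)/def2-SVP in the gas phase of the acetoxy member lies 7.6 kcal/mol below that of the chloro member.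

Now the transition state of each member. The varied group stands on C5, and the bond to look at next is C5-C8. In the optimised structures, C5-C8 at the transition state of the acetoxy member, 2.77 Å, is longer than that bond at the transition state of the chloro member, 2.62 Å. The bond orders are of Wiberg's kind, in the IAO basis, at B3LYP-D3(BJ)/def2-SVP. On that scale, C5-C8 has made 18% of its change in bond order at the transition state of the acetoxy member, and C5-C8 has made 23% of its change in bond order at the transition state of the chloro member.

The other new bond joins the two methylene ends, C3 and C7. In the calculation, C3-C7 at the transition state of the chloro member, 2.02 Å, is longer than that bond at the transition state of the acetoxy member, 1.97 Å, and the share of its change in bond order that C3-C7 has made at the transition state of the chloro member, 49%, and that at the transition state of the acetoxy member, 51%, are about the same.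

Each member's own pair of bonds comes next. For the chloro member, C5-C8 at the transition state of the chloro member, 2.62 Å, is longer than C3-C7, 2.02 Å, and at the transition state of the chloro member, C3-C7 is further along than C5-C8. For the acetoxy member, C5-C8 at the transition state of the acetoxy member, 2.77 Å, is longer than C3-C7, 1.97 Å, and C3-C7 is further along than C5-C8 at the transition state of the acetoxy member. The transition state is early in both members.

The chloro member ends in `O=C[C@@H]1CCC=C[C@@H]1Cl` and the acetoxy member in `CC(=O)O[C@@H]1C=CCC[C@@H]1C=O`. For these two ends, the reaction energy in electronic energy between the separate, relaxed molecules of the two sides at ωB97M-V/def2-TZVP//B3LYP-D3(BJ)/def2-SVP in the gas phase for the chloro member, -45.6 kcal/mol, and that for the acetoxy member, -45.4 kcal/mol, are about the same.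

Does the barrier go along with the C5-C8 distance at the transition state?

In this pair the lower barrier in electronic energy above the separated molecules at ωB97M-V/def2-TZVP//B3LYP-D3(BJ)/def2-SVP in the gas phase goes with the longer C5-C8 distance at the transition state.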